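Start with the groups around the reacting atoms in this step: `OCC[C@@H]1[O:8][CH2:7]1>>[H][H].OCC[C@@H]1[O+:8]=[C-:7]1`. Its class: steps of two public data sets, computed anew, in which bonds between the same elements form, break and change their order in the same pattern.

What do you have on the left? An epoxide, a three-membered ring of O8, C7 and a third carbon. C7 is the methylene end of that ring: it bears H7a and H7b, and it is bonded to O8 and to the third ring carbon. That third carbon is the neighbour of both C7 and O8. It bears one hydrogen and a two-carbon chain that ends in a hydroxyl group, and it is a stereocentre as drawn. O8 has its two ring bonds and nothing else. The hydroxyl group stands at the end of the chain, and none of its bonds changes.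

What happens at C7? C7-H7a breaks and C7-H7b breaks, and H7a-H7b forms. So two bonds break, one forms, and both hydrogens leave C7 as one molecule of hydrogen. What stands on the right beside that molecule? The three-membered ring is still there, and C7-O8 rises to a double bond. C7 now bears no hydrogen and a formal negative charge, and O8 bears a formal positive charge. The side chain and the stereocentre are as they were on the left.

Which atoms make up the ring at the saddle point? H7a, H7b and C7 form a ring of three atoms there, and C7-O8 lies outside it.

Counted from the minimum at the reactant end of the path: electronic energies, gas phase, geometries from B3LYP-D3(BJ)/def2-SVP throughout. -3.0 kcal/mol: by so much this step's barrier moves from M06-2X/def2-TZVP, 98.2 kcal/mol, to ωB97M-V/def2-TZVP, 95.2 kcal/mol. Its class, 75 steps computed alike, has a median of -2.8 kcal/mol for that change, with eight of ten from -3.0 kcal/mol to -2.5 kcal/mol: this step lies at the lower edge of that span. The barrier at M06-2X/def2-TZVP with the class's median added came within 0.3 kcal/mol of the barrier at ωB97M-V/def2-TZVP in eight of ten or more of these steps: allow for as much on a next step of the class. On this step itself 98.2 kcal/mol with the median added gives 95.4 kcal/mol, 0.2 kcal/mol from the 95.2 kcal/mol at ωB97M-V/def2-TZVP: within that allowance; with nothing added the two barriers lie 3.0 kcal/mol apart; this step is one of the 75 steps counted.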